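Note to self: start from the drawing and the groups on the reacting atoms: `CC(C)(C)[C:3]#[N+:2][S-:7].CS[CH:8]=[CH2:9]>>CS[C@@H:8]1[C:3](C(C)(C)C)=[N:2][S:7][CH2:9]1`. The step drawn here, read from left to right, is a 1,3-dipolar cycloaddition of a nitrile sulfide to an alkene. The chain of the nitrile sulfide runs C3, N2, S7. C3 carries a tert-butyl group and has no hydrogen, and it is triple-bonded to N2. N2 holds the formal plus charge, and the terminal S7 holds the formal minus charge. On the alkene, C8 carries a methylthio group and one hydrogen, while C9 is a methylene end with two hydrogens. Two bonds form. C3-C8 forms between the carbon bearing the tert-butyl group and the alkene carbon bearing the methylthio group. S7-C9 forms between the terminal sulfur and the methylene end. C3-N2 drops to a double bond, and C8-C9 drops to a single bond. The formal charges on N2 and S7 are gone in the drawn product. The product is a five-membered ring of three carbons, one nitrogen and one sulfur. C8 is a stereocentre there, and the drawing shows one configuration. A barrier is counted from the separated molecules; barriers are told in electronic energy, at B3LYP-D3(BJ)/def2-SVP; the geometries are those optimised in the gas phase, and a solvent model enters by single-point energies on them. This step's barrier stands at 5.2 kcal/mol in the gas phase and at 7.6 kcal/mol in a conductor-like polarizable continuum model of toluene, a shift of +2.4 kcal/mol with the change of medium. In the class as counted, 570 steps, the shift of the barrier has +1.4 kcal/mol as its median and +0.9 kcal/mol to +2.3 kcal/mol as the span of eight in ten; this step belongs to those counted and lies above that span. When a further step of the class is taken up, the barrier in the conductor-like model of toluene is estimated as the one in the gas phase plus 1.4 kcal/mol, in most cases within 0.9 kcal/mol, the span's greatest distance from the median; the margin speaks of the shift alone and leaves open whether the continuum model is right; the margin of this class is larger than half of its median shift (0.9 kcal/mol against 1.4 kcal/mol): in eight of ten counted steps the barrier shifts the same way, by +0.9 kcal/mol at one end and +2.3 kcal/mol at the other. For the step at hand, 5.2 kcal/mol plus 1.4 kcal/mol gives 6.6 kcal/mol, while the conductor-like model of toluene gives 7.6 kcal/mol, and that leaves 1.0 kcal/mol, outside the margin; without the 1.4 kcal/mol of the rule the gap is 2.4 kcal/mol.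

How often such an estimate holds was counted on some computed cases of the class; for further cases it may hold less often.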